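Read from the drawn structures, the two reactions share one partner, the ketene `C[C:4](=[O:1])[CH:8]=[C:2]=[O:5]`, in which the acetyl oxygen O1 and the ketene carbon C2 stand at the two ends of the chain O1, C4, C8, C2. The other partner is a terminal alkyne, and here lies the one difference: `FC(F)(F)[C:3]#[CH:9]` carries the trifluoromethyl group on C3, and `CCO[C:3]#[CH:9]` carries the ethoxy group on that carbon. For the trifluoromethyl member the reaction is drawn as `C[C:4](=[O:1])[CH:8]=[C:2]=[O:5].FC(F)(F)[C:3]#[CH:9]>>C[c:4]1[o:1][c:3](C(F)(F)F)[cH:9][c:2](=[O:5])[cH:8]1`. Two bonds form, O1-C3 and C2-C9. The varied group thus sits directly on an atom that gains a bond, while C9, at the other end of the alkyne, carries hydrogen. The ethoxy member ends in `CCOc1cc(=O)cc(C)o1`, a ring of six atoms with the ethoxy group on one carbon next to the ring oxygen and the methyl group on the other.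

The forecaster reasoned that the ethoxy group on C3 would raise the alkyne's donor orbital and would make C9 nucleophilic. It reasoned that oxygen lone-pair donation should stabilize positive character on C3. The forecaster argued that the trifluoromethyl group would act in the opposite sense and would leave C9 a poorer nucleophile toward C2. The forecaster expected the ethoxy member to have the lower barrier and expected a gap of a definite size between the two.

What follows is electronic energy at ωB97M-V/def2-TZVP on geometries from B3LYP-D3(BJ)/def2-SVP in the gas phase wherever nothing else is named, with each barrier counted from the separated molecules. On the ordering of the two barriers, the blind forecast that the ethoxy member would have the lower barrier holds: the barrier in electronic energy above the separated molecules at ωB97M-V/def2-TZVP//B3LYP-D3(BJ)/def2-SVP in the gas phase for the trifluoromethyl member, 22.7 kcal/mol, is higher than that for the ethoxy member, 9.3 kcal/mol. The blind forecast of 9.0 kcal/mol for the gap by which the ethoxy member would lie below the other, both barriers taken in electronic energy above the separated molecules at ωB97M-V/def2-TZVP//B3LYP-D3(BJ)/def2-SVP in the gas phase, came out 4.4 kcal/mol too small. Stated from one member to the other, the barrier in electronic energy above the separated molecules at ωB97M-V/def2-TZVP//B3LYP-D3(BJ)/def2-SVP in the gas phase of the ethoxy member lies 13.4 kcal/mol below that of the trifluoromethyl member. A second pair of barriers comes from the method used for the geometries. The barrier in electronic energy above the separated molecules at B3LYP-D3(BJ)/def2-SVP in the gas phase for the ethoxy member, 2.4 kcal/mol, is lower than that for the trifluoromethyl member, 14.7 kcal/mol.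

Bond orders are Wiberg bond orders in the IAO basis and charges are IAO charges, at B3LYP-D3(BJ)/def2-SVP. Two things can now be asked of each transition state: how far apart the atoms of each new bond still stand, and what charge the reacting atoms carry. The changed group stands on C3, and the bond to look at next is O1-C3. O1-C3 at the transition state of the trifluoromethyl member, 2.10 Å, is shorter than that bond at the transition state of the ethoxy member, 2.69 Å. C2-C9 comes then, at the end of the alkyne that bears hydrogen. C2-C9 at the transition state of the trifluoromethyl member, 2.20 Å, is longer than that bond at the transition state of the ethoxy member, 2.14 Å. The two bonds can also be compared within one structure. At the transition state of the ethoxy member, C2-C9 is further along than O1-C3. On the position along the path, the transition state is early in both members. Both paths end at a ring product. For the step as a whole, the reaction energy in electronic energy between the separate, relaxed molecules of the two sides at ωB97M-V/def2-TZVP//B3LYP-D3(BJ)/def2-SVP in the gas phase for the ethoxy member, -70.3 kcal/mol, is lower than that for the trifluoromethyl member, -60.3 kcal/mol.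

The charges run through the same atoms, beginning at the oxygen. At O1, the atom that bonds to C3, the charge on O1 at the transition state of the ethoxy member, -0.50 e, is more negative than that at the transition state of the trifluoromethyl member, -0.41 e. C3 itself, the carbon bearing the varied group, comes then: the charge on C3 at the transition state of the ethoxy member, 0.27 e, is more positive than that at the transition state of the trifluoromethyl member, 0.03 e. At C2, the ketene carbon, the charge on C2 at the transition state of the trifluoromethyl member, 0.45 e, and that at the transition state of the ethoxy member, 0.44 e, are about the same. That leaves C9, the alkyne carbon that bonds to C2. The charge on C9 at the transition state of the trifluoromethyl member, -0.24 e, is more positive than that at the transition state of the ethoxy member, -0.33 e. Does the charge on C9 at the transition state go along with the barrier here?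

In this pair the lower barrier in electronic energy above the separated molecules at ωB97M-V/def2-TZVP//B3LYP-D3(BJ)/def2-SVP in the gas phase goes with the more negative charge on C9 at the transition state.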